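What does this step do to its bonds, and how high is its barrier?

Look at the drawing and at the groups around its reacting atoms: `CC[C:8](/[CH:4]=[N:3]/c1c(F)c(F)c(F)c(F)c1F)=[N+:1]=[N-:6]>>CC[c:8]1[cH:4][n:3](-c2c(F)c(F)c(F)c(F)c2F)[n:6][n:1]1`

The step drawn here, read from left to right, is a ring closure of an alpha-diazoimine to a 1,2,3-triazole.

Take the left-hand molecule atom by atom. C8 carries an ethyl group and is the carbon of the diazo unit: it is double-bonded to N1, which has the formal positive charge, and N1 is double-bonded to the end atom N6, which has the formal negative charge. The other neighbour of C8 is C4, a carbon with one hydrogen, and C4 is double-bonded to N3. N3 carries a pentafluorophenyl group, with fluorine on both ring carbons next to the one bonded to N3.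

N6 and N3 are the two ends of a chain of five atoms: N6, N1, C8, C4, N3. The bond that forms is N3-N6, and it joins those two ends. N3-C4 and C8-N1, drawn double in the reactant, drop to single bonds, and C4-C8 rises to a double bond. The product holds a new five-membered ring, closed by N3-N6, in which N3 bears the pentafluorophenyl group, C4 its hydrogen and C8 the ethyl group, and the formal charges of the diazo unit are gone.

In this class one molecule passes through the saddle point; level, geometries and harmonic frequencies: B3LYP-D3(BJ)/def2-SVP, gas phase; both barriers count from the minimum at the reactant end of the path. No vibration is ever at rest; what all of them keep at absolute zero is the zero-point energy, and its change enters the barrier. This step's barrier is 6.9 kcal/mol in electronic energy and 6.5 kcal/mol with zero-point energy: a correction of -0.4 kcal/mol. The class is counted over 39 steps: their median correction is -0.2 kcal/mol, and four in five of them fall between -0.3 kcal/mol and -0.1 kcal/mol; the step told here lies under that range. Taking 0.2 kcal/mol off the electronic barrier of each of these steps gave the one with zero-point energy to within 0.1 kcal/mol in at least four cases in five: the margin to keep. Here: 6.7 kcal/mol with the median correction, 6.5 kcal/mol by the calculation: 0.2 kcal/mol apart, outside the margin.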